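Which way round does `C=[N+]=[N-]` add to `C#Cc1ncco1`?

Let us begin with the bonds that have to be made and broken. In `[CH2:7]=[N+:6]=[N-:3]` the chain runs from C7, which carries two hydrogens, through N6, with its formal plus charge, to N3, with its formal minus charge. In `c1coc([C:8]#[CH:5])n1` the triple bond joins C8, which carries the oxazole ring, to C5, which carries a hydrogen. Each end of the chain needs a new partner on the triple bond, and there are two ways to pair them.

One pairing is drawn here: `[CH2:7]=[N+:6]=[N-:3].c1coc([C:8]#[CH:5])n1>>c1coc([C:8]2=[CH:5][CH2:7][N:6]=[N:3]2)n1`. C7-C5 and N3-C8 form. In `[CH:5]1=[C:8](c2ncco2)[N:3]=[N:6][CH2:7]1`, C8 carries the oxazole ring and N3, and C5 carries its hydrogen and C7. We call this the substituted carbon at nitrogen path.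

The other pairing is this one: `[CH2:7]=[N+:6]=[N-:3].c1coc([C:8]#[CH:5])n1>>c1coc([C:8]2=[CH:5][N:3]=[N:6][CH2:7]2)n1`. C7-C8 and N3-C5 form. In `[CH:5]1=[C:8](c2ncco2)[CH2:7][N:6]=[N:3]1`, C8 carries the oxazole ring and C7, and C5 carries its hydrogen and N3. We call this the substituted carbon at carbon path.

On both paths, two bonds form and C7-N6 drops to a single bond. C5-C8 is drawn triple at the start and double in each product. Each product is a ring of five atoms.

That leaves some open questions. How high is the barrier on each path? How do the two transition states differ? And how do the two products compare?

Take the transition states, where the reacting atoms form a ring of five atoms on each path. Before we look at the bonds, one convention: charges are IAO charges and bond orders are Wiberg bond orders in the IAO basis, at B3LYP-D3(BJ)/def2-SVP. As for their place along the paths, the transition state is early in both paths.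

Now for the heights, and here too a convention comes first: the level is ωB97M-V/def2-TZVP//B3LYP-D3(BJ)/def2-SVP in the gas phase, the energies are given in electronic energy and a barrier is counted from the separated molecules, unless something else is named. Setting the two paths on this scale, going from the substituted carbon at carbon path to the substituted carbon at nitrogen path raises the barrier in electronic energy above the separated molecules at ωB97M-V/def2-TZVP//B3LYP-D3(BJ)/def2-SVP in the gas phase by 3.2 kcal/mol, from 11.1 kcal/mol to 14.3 kcal/mol. The verdict on the fork is plain: the substituted carbon at carbon path is favoured over the substituted carbon at nitrogen path, of the paths computed.

What sets the two transition states apart? Start with the common ground: the two paths are about the same in the mean share of their change in bond order that the two forming bonds have made, the charge on C7 and the charge on N3, all at the transition state.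

The next thing to ask is how evenly the two new bonds grow on each path. Here, the synchronicity at the transition state of the substituted carbon at nitrogen path, 0.66, is smaller than that at the transition state of the substituted carbon at carbon path, 0.85. Which new bond has come further on the substituted carbon at nitrogen path? The answer is that C7-C5 is further along than N3-C8 at the transition state of the substituted carbon at nitrogen path.

Now look at the two carbons of the former triple bond. The transition state of the substituted carbon at carbon path carries -0.09 e on C8 at the transition state of the substituted carbon at carbon path and -0.22 e on C5. The transition state of the substituted carbon at nitrogen path carries -0.08 e on C8 at the transition state of the substituted carbon at nitrogen path and -0.19 e on C5.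

What about the two products? Set side by side, the reaction energy in electronic energy between the separate, relaxed molecules of the two sides at ωB97M-V/def2-TZVP//B3LYP-D3(BJ)/def2-SVP in the gas phase on the substituted carbon at nitrogen path, -59.9 kcal/mol, is higher than that on the substituted carbon at carbon path, -61.7 kcal/mol.

How far do the barriers hang on the method? At the level used for the geometries, the barrier in electronic energy above the separated molecules at B3LYP-D3(BJ)/def2-SVP in the gas phase on the substituted carbon at carbon path, 8.0 kcal/mol, is lower than that on the substituted carbon at nitrogen path, 10.7 kcal/mol.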